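`N[C@@H:4]([C:1](=O)O)[CH2:9][OH:7]`

Take C1-O7, C4-C1 and C9-O7, and ask which of these has to be made and which broken in `N[C@@H:4]([C:1](=O)O)[CH2:9][OH:7]>>N[CH:4]=[CH2:9].O=[C:1](O)[OH:7]`. This step is classed by the bonds that change in it: a carbon-oxygen bond forms, a carbon-carbon bond breaks, a carbon-oxygen bond breaks and a carbon-carbon single bond becomes a double bond; the other members are steps that start from one molecule, taken from two public data sets and computed anew, that share this pattern. For the class it counts which bonds change and which of them share an atom, nothing else in the molecule; no member has more than 10 non-hydrogen atoms.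

You start from serine, `N[C@H:4]([CH2:9][OH:7])[C:1](=O)O`, an amino acid with a chain of three carbons. What does C4 carry? It bears the amino group, one hydrogen, the carboxylic acid carbon C1 and the methylene carbon C9, and it is a stereocentre as drawn. What does C9 carry? Two hydrogens and the hydroxyl oxygen O7. C1 bears a carbonyl oxygen and a second hydroxyl group. Now read the change. The new bond C1-O7 forms, C9-O7 breaks and C4-C1 breaks. C4-C9 rises to a double bond. Where are the reacting atoms at the saddle point? C1, C4, C9 and O7 form a ring of four atoms there. One molecule gives two: carbonic acid, `O=[C:1](O)[OH:7]`, where C1 now bears three oxygens, and aminoethene, `[CH2:9]=[CH:4]N`, with its new double bond C4-C9 and the amino group on C4.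

Geometries from B3LYP-D3(BJ)/def2-SVP; on them electronic energies in the gas phase, barriers from the minimum at the reactant end of the path. This step's barrier is 73.8 kcal/mol at M06-2X/def2-TZVP and 71.5 kcal/mol at ωB97M-V/def2-TZVP: it moves by -2.3 kcal/mol. Its class, 343 steps computed alike, has a median of -2.2 kcal/mol for that change, with eight of ten from -3.1 kcal/mol to -0.5 kcal/mol: this step lies inside that span. What carries over to a next step computed alike is the barrier at M06-2X/def2-TZVP plus the class's median, with an allowance of 1.7 kcal/mol, as an estimate of the barrier at ωB97M-V/def2-TZVP: eight of ten or more of the counted steps lay inside. 2.3 kcal/mol is this step's miss with nothing added, 0.1 kcal/mol its miss with the median added (73.8 kcal/mol gives 71.6 kcal/mol, against 71.5 kcal/mol at ωB97M-V/def2-TZVP); the second is within the allowance. This step is one of the 343 steps counted.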